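`CC(=O)/[CH:7]=[N+:1](/C)[O-:6].CC[C:5](C)=[CH2:4]`

The ring in which the bonds change has five atoms, C7, N1, O6, C4 and C5, and the step is drawn in full as `CC(=O)/[CH:7]=[N+:1](/C)[O-:6].CC[C:5](C)=[CH2:4]>>CC[C@:5]1(C)[C@H:7](C(C)=O)[N:1](C)[O:6][CH2:4]1`. On the left, C7 carries a hydrogen and an acetyl group and is double-bonded to N1, which carries a methyl group and a formal positive charge; O6 bears the formal negative charge. In the alkene, C5 carries a methyl and an ethyl group, and C4 is a methylene end. The new bonds are C7-C5 and O6-C4, so the chain of C7, N1 and O6 closes onto C5 and C4, and both formal charges vanish. C7-N1 drops to a single bond, and C5-C4 drops to a single bond. The step drawn here, read from left to right, is a 1,3-dipolar cycloaddition of a nitrone to an alkene. The saddle point in question is endo, with methyl as the reference group on the alkene, and s-trans at the carbonyl group on C7.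

How high does this saddle point stand above the starting molecules? When "the barrier" is quoted, which number is meant, how far does it move with the kind of energy, and how far with the level of theory?

The level is ωB97M-V/def2-TZVP//B3LYP-D3(BJ)/def2-SVP in the gas phase, the energies are given in electronic energy and a barrier is counted from the separated molecules, unless something else is named. On this convention the calculation finds a barrier of 18.2 kcal/mol at ωB97M-V/def2-TZVP//B3LYP-D3(BJ)/def2-SVP in the gas phase, in electronic energy, above the separated molecules. The next kind of energy brings a barrier of 19.6 kcal/mol at ωB97M-V/def2-TZVP//B3LYP-D3(BJ)/def2-SVP in the gas phase, in electronic energy with zero-point energy, above the separated molecules. At the level of the geometries, going from electronic energy to electronic energy with zero-point energy at B3LYP-D3(BJ)/def2-SVP in the gas phase raises the barrier, counted from the separated molecules, by 1.4 kcal/mol. The step then has a barrier of 18.9 kcal/mol at ωB97M-V/def2-TZVP//B3LYP-D3(BJ)/def2-SVP in the gas phase, in enthalpy, above the separated molecules. Beside it, going from electronic energy to enthalpy at B3LYP-D3(BJ)/def2-SVP in the gas phase moves the barrier, counted from the separated molecules, by 0.7 kcal/mol: the two values count as about the same.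

The next entry is a barrier of 33.4 kcal/mol at ωB97M-V/def2-TZVP//B3LYP-D3(BJ)/def2-SVP in the gas phase, in free energy (harmonic, 1 atm), above the separated molecules. Likewise, going from electronic energy to free energy (harmonic, 1 atm) at B3LYP-D3(BJ)/def2-SVP in the gas phase raises the barrier, counted from the separated molecules, by 15.2 kcal/mol. The treatment of the low modes comes next, with a barrier of 33.5 kcal/mol at ωB97M-V/def2-TZVP//B3LYP-D3(BJ)/def2-SVP in the gas phase, in free energy (low modes after Grimme, 1 atm), above the separated molecules. The standard state of a free energy names the reference at which each species is counted, and for a dissolved species it is a fixed molarity, for a gas a fixed pressure. The change of standard state leads to a barrier of 31.5 kcal/mol at ωB97M-V/def2-TZVP//B3LYP-D3(BJ)/def2-SVP in the gas phase, in free energy (harmonic, 1 M), above the separated molecules. With the low modes treated as before, the step has a barrier of 31.6 kcal/mol at ωB97M-V/def2-TZVP//B3LYP-D3(BJ)/def2-SVP in the gas phase, in free energy (low modes after Grimme, 1 M), above the separated molecules.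

What do other levels give on the same structures? Level after level on the same structures (the saddle point and the minima on both sides, from B3LYP-D3(BJ)/def2-SVP), the barrier in electronic energy above the separated molecules in the gas phase reads 13.2 kcal/mol at B3LYP-D3(BJ)/def2-SVP, 14.2 kcal/mol at M06-2X/6-31G(d), 17.0 kcal/mol at PBE0-D3(BJ)/def2-TZVP and 18.2 kcal/mol at ωB97M-V/def2-TZVP. Pair by pair, with B3LYP-D3(BJ)/def2-SVP as the reference, M06-2X/6-31G(d)//B3LYP-D3(BJ)/def2-SVP moves the barrier, counted from the separated molecules, by no more than 1.0 kcal/mol, in electronic energy in the gas phase: the two values count as about the same. Next in the row, with B3LYP-D3(BJ)/def2-SVP as the reference, PBE0-D3(BJ)/def2-TZVP//B3LYP-D3(BJ)/def2-SVP gives a barrier, counted from the separated molecules, that is 3.8 kcal/mol higher, in electronic energy in the gas phase.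

Where does the step lead? The path ends with a reaction energy of -14.8 kcal/mol at B3LYP-D3(BJ)/def2-SVP in the gas phase, in electronic energy, between the minima at the two ends of the path. The calculation also finds a reaction energy of -22.9 kcal/mol at ωB97M-V/def2-TZVP//B3LYP-D3(BJ)/def2-SVP in the gas phase, in electronic energy, between the minima at the two ends of the path.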